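`C[C:1]#[N+:2][CH2-:9].C[C:3]#[C:5]c1ccc(F)cc1`

The two bonds to make are C1-C5 and C9-C3, and the drawn reaction shows where they go: `C[C:1]#[N+:2][CH2-:9].C[C:3]#[C:5]c1ccc(F)cc1>>C[C:1]1=[N:2][CH2:9][C:3](C)=[C:5]1c1ccc(F)cc1`. The step drawn here, read from left to right, is a 1,3-dipolar cycloaddition of a nitrile ylide to an alkyne. No bond is drawn as breaking: two molecules are joined at two places, and nothing leaves.

Take the nitrile ylide `[CH2-:9][N+:2]#[C:1]C` from one end to the other. C1 carries a methyl group and is joined to N2 by a triple bond as drawn. N2 carries the formal positive charge and has no group of its own. C9, the methylene end, carries the formal negative charge and two hydrogens.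

Now the alkyne `C[C:3]#[C:5]c1ccc(F)cc1`. Its triple bond runs between C3 and C5. C3 carries a methyl group. C5 carries the aromatic group, a phenyl ring with a fluorine para to the alkyne. So a methyl group stands on C1 in one molecule and on C3 in the other, while C9 has only hydrogens and C5 has the ring.

The drawing also fixes which end meets which. C1, with its methyl group, bonds to C5, the carbon with the fluorophenyl group. C9, the methylene end, bonds to C3, the carbon with the methyl group.

The product is `C[C:1]1=[N:2][CH2:9][C:3](C)=[C:5]1c1ccc(F)cc1`. It contains a five-membered ring. Walking round that ring from C1, you pass N2, C9, C3 and C5, and then you are back at C1. C5-C3 is drawn as a triple bond on the left of the reaction and as a double bond on the right. The carbon-nitrogen triple bond of the ylide is likewise drawn as a double bond in the ring. The formal charges of the ylide are gone from the drawing of the product, which is neutral throughout. On the finished ring, C1 and C3 each hold a methyl group, C5 holds the fluorophenyl group, and C9 is a ring methylene between N2 and C3.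

At B3LYP-D3(BJ)/def2-SVP in the gas phase: electronic energies, counted from the complex of the two partners; a bond's progress is the share made of its change in Wiberg bond order between the path's two ends. This step's barrier is 13.0 kcal/mol and its reaction energy -83.6 kcal/mol. The saddle point has C1-C5 at 2.47 Å (bond order 0.17) and C9-C3 at 2.48 Å (bond order 0.21). At the saddle point the two forming bonds have come 18% of their way on the mean; its class, 207 steps computed alike, has a median of 19%, with eight of ten from 16% to 20%: this step lies inside that span. These steps split at their median reaction energy, -86.8 kcal/mol: the more downhill half has its saddle points at a median of 18%, the other half at 19%: within a point of each other: in this class the two halves do not part; this step is of the less downhill half. Beside two other classes computed alike, from the most downhill on, each with its median reaction energy and the median of how far the bonds have come at its saddle points: this step's class, 207 steps: -86.8 kcal/mol, 19%; a 6 pi electrocyclic ring closure, 176 steps: -22.7 kcal/mol, 40%; a loss of carbon dioxide from a 1,3,4-oxathiazol-2-one to a nitrile sulfide, 237 steps: +8.3 kcal/mol, 62%. On a next step of this step's class allow for 3 points to either side of the class's median: eight of ten or more of its steps lie within that.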